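`COC(=O)[C@@H:2]([CH3:8])[O:7][CH:5]=[O:4]`

A ring of six atoms, H8, C8, C2, O7, C5 and O4, carries the bond changes of the step `COC(=O)[C@@H:2]([CH3:8])[O:7][CH:5]=[O:4]>>COC(=O)[CH:2]=[CH2:8].[O:7]=[CH:5][OH:4]`. As drawn, from left to right, this step is an ester pyrolysis (syn elimination of an acid from a carboxylic or carbonic ester). On the reactant side stands one molecule, `COC(=O)[C@@H:2]([CH3:8])[O:7][CH:5]=[O:4]`, the formate ester of methyl lactate. In it O7 links C2 to the formyl carbon C5, and O4 is the carbonyl oxygen on C5. C8 is the methyl carbon on C2, and H8 is one of its three hydrogens. C2 is a stereocentre and also bears the methyl ester group. The product side holds two molecules, methyl acrylate `[CH2:8]=[CH:2]C(=O)OC` and formic acid `[O:7]=[CH:5][OH:4]`. The new bond is H8-O4, and O4 is the hydroxyl oxygen of the acid. C8-H8 breaks, and C2-O7 breaks. C8-C2 rises to a double bond, and C2 is an alkene carbon of the acrylate, with the methyl ester group directly on it. In the acid, O7-C5 rises to a double bond and C5-O4 drops to a single bond. O7, the ester link of the reactant, is the carbonyl oxygen of formic acid. Energies, geometries and harmonic frequencies alike come from B3LYP-D3(BJ)/def2-SVP, gas phase; the class is one in which one molecule becomes two; for both reaction energies the reactant side's energy is taken off the product side's: a difference between the separate, relaxed molecules of the two sides. The correction of this step is -2.6 kcal/mol: its reaction energy is 19.3 kcal/mol in electronic energy and 16.7 kcal/mol with zero-point energy. Every vibration keeps some energy even at absolute zero, its zero-point energy; two molecules made from one have fewer vibrations together than the one had. For the 8,144 computed steps of whatever class in which one molecule becomes two, the largest with 24 non-hydrogen atoms, -3.8 kcal/mol is the median correction, and from -5.0 kcal/mol to -2.4 kcal/mol lie four in five; so a step of no known class is estimated by its electronic reaction energy less 3.8 kcal/mol, with 1.4 kcal/mol as the margin. Within the class, over 226 counted steps, the correction has its median at -3.0 kcal/mol; -3.5 kcal/mol to -2.4 kcal/mol holds four of five; this step lies inside that range. The finer rule puts the reaction energy with zero-point energy of a further step of the class at its electronic reaction energy less 3.0 kcal/mol, margin 0.6 kcal/mol (how far that range reaches from its median); what the margin covers is the correction's spread, not the error of a reaction energy. This step by the coarser rule: 15.5 kcal/mol, against 16.7 kcal/mol from the calculation, a gap of 1.2 kcal/mol, inside that rule's margin of 1.4 kcal/mol. The class's rule yields 19.3 kcal/mol less 3.0 kcal/mol, that is 16.3 kcal/mol, and leaves 0.4 kcal/mol to the computed 16.7 kcal/mol: inside the class's margin of 0.6 kcal/mol; of the two the class's rule lands nearer.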